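`[N-:4]=[N+:1]=[O:8].C[C:5](C1OCCO1)=[CH2:9]>>C[C@:5]1(C2OCCO2)[N:4]=[N:1][O:8][CH2:9]1`

`[N-:4]=[N+:1]=[O:8].C[C:5](CC#N)=[CH2:9]>>C[C@:5]1(CC#N)[N:4]=[N:1][O:8][CH2:9]1`

The pair shown is made of two reactions of a single class: each time, from left to right as drawn, a 1,3-dipolar cycloaddition of nitrous oxide to an alkene.

Same in both reactions: the left-hand side holds nitrous oxide, drawn as the chain N4, N1, O8 with N1 in the middle, and an alkene whose double bond joins C5 to the methylene end C9, with a methyl group on C5. The right-hand side of each is one molecule, a five-membered ring running C5, N4, N1, O8, C9 and back to C5.

Bond bookkeeping, once for both: two new bonds, O8-C9 and N4-C5, close that ring. O8-N1 drops to a single bond, and C9-C5 drops to a single bond. Nothing breaks outright, so every atom of the two left-hand molecules stands in the ring product.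

The changed group is the remaining substituent on C5. In the 1,3-dioxolan-2-yl member it is a saturated five-membered ring with two oxygens, joined to C5 through the carbon between those oxygens. In the cyanomethyl member it is a methylene carrying the cyano group, joined to C5 through that methylene. On both sides the group sits directly on C5, an atom whose bonds change: an alkene carbon on the left, a ring carbon bonded to N4 and C9 on the right. The two oxygens and the cyano carbon each stand two bonds from C5.

What is compared throughout is the electronic reaction energy at B3LYP-D3(BJ)/def2-SVP; reaction energies are ranked with their signs, the more negative being the lower, and not ranked at 1.0 kcal/mol or less apart; the four numbers rest on the structures optimised in the gas phase; right-hand side less left-hand side, taken between the separate, relaxed molecules of the two sides: that is either member's reaction energy.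

For the reaction energy in the gas phase the calculation returns -9.7 kcal/mol for the 1,3-dioxolan-2-yl member and -6.8 kcal/mol for the cyanomethyl member, so that the 1,3-dioxolan-2-yl member lies 2.9 kcal/mol lower.

In a conductor-like polarizable continuum model of acetonitrile the reaction energy of the 1,3-dioxolan-2-yl member is -11.4 kcal/mol and that of the cyanomethyl member -8.6 kcal/mol: the 1,3-dioxolan-2-yl member is lower in reaction energy by 2.8 kcal/mol.

Subtracting the 1,3-dioxolan-2-yl member's reaction energy from the cyanomethyl member's gives the energy of a formal exchange: the cyanomethyl member's reaction forwards, the 1,3-dioxolan-2-yl member's backwards.

The 1,3-dioxolan-2-yl member's reaction energy shifts by -1.7 kcal/mol between the gas phase and the conductor-like model of acetonitrile; the cyanomethyl member's shifts by -1.8 kcal/mol: the difference goes from +2.9 kcal/mol to +2.8 kcal/mol, a change of 0.1 kcal/mol.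

Within the class (242 counted pairs from 211 reactions), by size, reaction energies shift by 1.8 kcal/mol in the median and differences change by 0.6 kcal/mol; eight in ten differences change by no more than 1.3 kcal/mol; 177 pairs can be ranked in the gas phase, and in the conductor-like model of acetonitrile the ranking is unchanged in 161, reversed in 1 and lost, as too close, in 15; the pairs counted for the class include this pair.

For a pair of the class that was not counted, take the difference as it stands in the gas phase and use that value in the conductor-like model of acetonitrile: eight pairs out of ten stay within 1.3 kcal/mol; the lower member stays the lower in 161 of 177 pairs that can be ranked; one reaction energy alone shifts by 1.8 kcal/mol in the median, at least double the 0.6 kcal/mol of a difference; the counts compare one setting with the other and give no verdict on the continuum model.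

The rule, applied to this pair, misses by 0.1 kcal/mol, within the 1.3 kcal/mol allowed; the ranking is the same both times: the 1,3-dioxolan-2-yl member lies lower in the gas phase and in the conductor-like model of acetonitrile.

How often such an estimate holds was counted on some computed cases of the class; for further cases it may hold less often.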